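Which groups sit on the reacting atoms of `C=CC[N+:1](=[CH2:5])[O-:6].C=CC[CH:9]=[CH2:7]>>C=CC[N:1]1[CH2:5][CH2:7][C@H:9](CC=C)[O:6]1`?

In the nitrone `C=CC[N+:1](=[CH2:5])[O-:6]`, N1 carries an allyl group and is doubly bonded to C5, a methylene end with two hydrogens and no substituent. O6 sits on N1. It bears the formal negative charge, and N1 bears the formal positive one. The double bond of the allyl group lies one carbon away from N1.

The other molecule, `C=CC[CH:9]=[CH2:7]`, has two carbon-carbon double bonds with a single methylene between them. The one that reacts joins C7, a methylene end, to C9, which bears one hydrogen and an allyl group. The second double bond belongs to that allyl group and lies one carbon away from C9. None of its bonds changes in this step.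

The step drawn here, read from left to right, is a 1,3-dipolar cycloaddition of a nitrone to an alkene.

Which new bonds are made? Two bonds form: C5-C7 and O6-C9. As drawn, the methylene end of the nitrone joins the methylene end of the alkene, and the oxygen joins C9, the carbon that bears the allyl group.

What happens to the bonds already there? C5-N1 drops to a single bond, and C7-C9 drops to a single bond. N1 and O6 stay joined by a bond drawn single on both sides of the reaction. No bond breaks as drawn.

What stands at the end? The product is `C=CC[C@H:9]1[CH2:7][CH2:5][N:1](CC=C)[O:6]1`. Its ring runs from N1 through C5, C7, C9 and O6 back to N1. C5 and C7 are now neighbouring methylene groups. N1 still carries its allyl group and no formal charge, and O6 has lost its formal charge as well. C9 bears one hydrogen and the second allyl group, and it is drawn as a stereocentre with one configuration. Both allyl double bonds come through as drawn.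

What shape does the transition state have? The one computed for this step is exo, and at it the reacting atoms N1, C5, C7, C9 and O6 form a ring of five atoms.

At B3LYP-D3(BJ)/def2-SVP in the gas phase: electronic energies, counted from the complex of the two partners; a bond's progress is the share made of its change in Wiberg bond order between the path's two ends. 11.5 kcal/mol is the barrier, -28.3 kcal/mol the reaction energy. The saddle point has C5-C7 at 2.18 Å (bond order 0.39) and O6-C9 at 2.18 Å (bond order 0.30).

The 415 steps of its class, computed alike, have a median of 39% for how far the two forming bonds have come at the saddle point, and eight of ten lie between 30% and 42%; here it is 36% on the mean: this step lies inside that span. Up to a reaction energy of -20.9 kcal/mol, their median, these steps make up the more downhill half, with saddle points at a median of 37%; the other half at 41%: in this class the bonds have come less far at the saddle points of the more downhill steps; this step is of the more downhill half. The 87 classes computed alike, cut in three by their median reaction energies: in the most downhill third (-107.9 kcal/mol to -31.5 kcal/mol) the classes' saddle points lie at a median of 27%, in the middle third at 39%, in the third at the uphill end (-9.5 kcal/mol to +39.7 kcal/mol) at 51%; this step's class, at -20.9 kcal/mol, is of the middle third; for related steps textbooks know this direction, the more downhill the earlier the saddle point, as the Hammond postulate. Eight of ten or more of the steps of this step's class keep within 9 points of its median; allow for as much on a next step of the class; less far the more downhill that next step is.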